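Note to self, the step in question: `O=CC1C[CH:4]1[C:3](=O)[CH3:5]>>O=CC1C[CH2:4]1.O=[C:3]=[CH2:5]`.

Seeing these structures, the forecaster thought of a unimolecular fragmentation of a methyl ketone that would release ketene. Before following that thought, here is what the drawing itself gives. C3 is the carbonyl carbon, joined to the methyl carbon C5 and to the ring carbon C4 of a three-membered ring. H5 is one of the methyl hydrogens. The formyl group stands on the ring carbon next to C4. Across the step C4-C3 breaks, C5-H5 breaks, C4-H5 forms, and C5-C3 rises to a double bond in the ketene fragment.

The forecaster reasoned that H5 would travel from C5 to C4 through a four-membered arrangement of C4, C3, C5 and H5. It reasoned that this would be a thermally forbidden four-center shift coupled to carbon-carbon cleavage and that no six-center path through the carbonyl oxygen would be on offer. The forecaster judged such a step to be among the costliest concerted steps. It expected the cyclopropane carbon C4 to accept the incoming hydrogen somewhat better than an open-chain carbon would. The forecaster also mistakenly expected a slightly weaker C4-C3 bond, though a cyclopropyl-acyl bond is in fact stronger than its open-chain counterpart, and on that premise it reasoned that both effects should take something off the barrier. The formyl group was thought to be too remote to take part. At the saddle point the forecaster expected a considerably stretched C4-C3 bond. It also expected H5 to lie roughly midway between C5 and C4. The forecaster concluded that a stretched carbon-carbon bond and a shared hydrogen should make the transition state central.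

Now the calculation. The level is M06-2X/def2-TZVP//B3LYP-D3(BJ)/def2-SVP in the gas phase and the energies are given in electronic energy, unless something else is named; a barrier is counted from the minimum at the reactant end of the path. For the climb out of the methyl ketone, the calculation gives a barrier in electronic energy above the minimum at the reactant end of the path at M06-2X/def2-TZVP//B3LYP-D3(BJ)/def2-SVP in the gas phase that comes to 88.8 kcal/mol. The blind forecast of 78.0 kcal/mol for the barrier in electronic energy above the minimum at the reactant end of the path at M06-2X/def2-TZVP//B3LYP-D3(BJ)/def2-SVP in the gas phase came out 10.8 kcal/mol too low. Next comes a reaction energy in electronic energy between the minima at the two ends of the path at M06-2X/def2-TZVP//B3LYP-D3(BJ)/def2-SVP in the gas phase that comes to 26.7 kcal/mol. Along the way, the path has a single stage.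

On to the geometry, beginning with the methyl end, where the optimised structures have a C5-H5 distance of 1.10 Å at the reactant end of the path and then a C5-H5 distance of 1.65 Å at the transition state. At the receiving end, the saddle point has a C4-H5 distance of 1.33 Å. H5 thus lies nearer to C4 than the forecaster's guess of roughly midway would put it. The forecast of 1.45 Å for C4-H5 came out 0.12 Å too long. For scale, the same bond ends with a C4-H5 distance of 1.09 Å at the product end of the path. The link between the ring and the carbonyl carbon starts with a C4-C3 distance of 1.50 Å at the reactant end of the path and reaches a C4-C3 distance of 1.78 Å at the transition state. The forecast of 2.15 Å for C4-C3 came out 0.37 Å too long.

Distances alone leave the bonding open, so bond orders come next. By bond order is meant the Wiberg bond order in the IAO basis, by charge the IAO charge, at B3LYP-D3(BJ)/def2-SVP. The three bonds that form or break show a C4-H5 bond order of 0.38 at the transition state, a C5-H5 bond order of 0.25 and a C4-C3 bond order of 0.58. The growing ketene link carries a C5-C3 bond order of 1.38. For the migrating atom itself, the path begins with H5 with a charge of 0.15 e at the reactant end of the path and the saddle point has H5 with a charge of 0.28 e at the transition state.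

How far has each bond come? C4-H5 has covered 40% of the way to its product bond order, and C4-C3 has covered 41% of the way to its product bond order. C5-H5 has covered 73% of the way to its product bond order. On average the three forming and breaking bonds stand at 51% of their change in bond order. On the look of the saddle point, the blind forecast that the transition state would be central holds: this is a central transition state.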